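Notes to self on one step. The forecaster could see the two structures, the bonds that change, the level, the medium and what was being asked. It could see no number of the calculation. The step as drawn: `C[S@@:4]([CH2:6][CH:5]=[CH2:1])=[N:7]C(=O)c1ccc(C(F)(F)F)cc1>>C[S:4][N:7](C(=O)c1ccc(C(F)(F)F)cc1)[CH2:1][CH:5]=[CH2:6]`.

As drawn, from left to right, this step is a [2,3] rearrangement of an allyl sulfilimine to an N-allyl sulfenamide.

Reading the drawing first. S4 carries the methyl group and the allyl chain through C6, and it has a double bond to N7. N7 carries the acyl group with its benzene ring, and that ring bears the trifluoromethyl group. On the product side, N7 is bonded to S4, to C1 and to the acyl carbon, while S4 keeps the methyl group. C1-N7 forms and C6-S4 breaks. C1-C5 and S4-N7 each drop to a single bond, and C5-C6 rises to a double bond.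

Now the forecast, barrier first. The forecaster reasoned that the acyl group on N7 would make that nitrogen a poorer nucleophile and raise the barrier. It thought the bond from S4 to C6 would be weak and easy to stretch, and that weakness should work against the first effect. The forecaster inferred its barrier from those two opposing effects.

Then the geometry. The forecaster reasoned that a clearly exergonic step with a long, weak breaking bond should stretch C6-S4 only modestly at the transition state. It expected C1-N7 to be still long there, since a forming carbon-nitrogen bond should stay distant from its final length at that point. The forecaster assumed a small asymmetry between the two partial bonds, and it concluded that the transition state would be central.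

On to the computed path. In the calculation the saddle point has a single imaginary frequency of 241i cm-1, and of the stretching of the two forming and breaking bonds in the imaginary mode, C1-N7 makes up 73%. Start with the breaking bond, where the optimised structures give a C6-S4 distance of 1.89 Å at the reactant end of the path and a C6-S4 distance of 2.53 Å at the transition state. The forecast of 2.35 Å for C6-S4 came out 0.18 Å too short. On the forming side, the saddle point has a C1-N7 distance of 2.24 Å. The forecast of 2.20 Å for C1-N7 came out 0.04 Å too short, which counts as a hit. That bond ends with a C1-N7 distance of 1.46 Å at the product end of the path.

Next, how far each bond has come. One convention for this part: by bond order is meant the Wiberg bond order in the IAO basis, by charge the IAO charge, at B3LYP-D3(BJ)/def2-SVP. The saddle point carries a C1-N7 bond order of 0.33 at the transition state and a C6-S4 bond order of 0.32. Within the allyl frame it has a C5-C6 bond order of 1.50 beside a C1-C5 bond order of 1.46. Measured as progress, C1-N7 has covered 32% of the way to its product bond order, and C6-S4 has covered 62% of the way to its product bond order. On average the two forming and breaking bonds stand at 47% of their change in bond order. The blind forecast that the transition state would be central holds: the transition state is central. At the transition state, C6-S4 is further along than C1-N7. Along the path the bonds change in one stage. Sulfur is worth a note here: the path takes it from a charge of 0.86 e on S4 at the reactant end of the path to a charge of 0.52 e on S4 at the transition state.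

Now the energies. Energies are given in electronic energy at ωB97X-D/def2-SVP//B3LYP-D3(BJ)/def2-SVP in the gas phase, unless something else is named, and a barrier is counted from the reactant at its lowest located minimum. For the step as a whole there is a reaction energy of -23.1 kcal/mol in electronic energy between the separate, relaxed molecules of the two sides at ωB97X-D/def2-SVP//B3LYP-D3(BJ)/def2-SVP in the gas phase. As for the climb, keeping the structures of the saddle point and of the minima on both sides as B3LYP-D3(BJ)/def2-SVP gave them, the barrier in electronic energy above the reactant at its lowest located minimum in the gas phase is 14.6 kcal/mol at B3LYP-D3(BJ)/def2-SVP, 14.6 kcal/mol at B3LYP-D3(BJ)/6-31G(d), 20.1 kcal/mol at M06-2X/6-31G(d), 23.9 kcal/mol at M06-2X/def2-TZVP and 20.9 kcal/mol at ωB97X-D/def2-SVP. The blind forecast of 20.0 kcal/mol for the barrier in electronic energy above the reactant at its lowest located minimum at ωB97X-D/def2-SVP//B3LYP-D3(BJ)/def2-SVP in the gas phase came out 0.9 kcal/mol too low, which counts as a hit. The def2-SVP basis is too small for the bonds of oxidised sulfur. With the geometries unchanged, a better level, ωB97M-V/def2-TZVP, gives this step a barrier of 25.0 kcal/mol and a reaction energy of -14.3 kcal/mol.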